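`CC[C:9]#[N+:1][CH2-:3].C[C:2](C)=[CH:5]C(F)F>>CC[C:9]1=[N:1][CH2:3][C:2](C)(C)[C@H:5]1C(F)F`

`CC[C:9]#[N+:1][CH2-:3].C[C:2](C)=[CH:5]C(=O)C(F)(F)F>>CC[C:9]1=[N:1][CH2:3][C:2](C)(C)[C@@H:5]1C(=O)C(F)(F)F`

Taken from left to right as drawn, each of the two reactions is a 1,3-dipolar cycloaddition of a nitrile ylide to an alkene.

The single change between the two reactions is the group on C5: a difluoromethyl group in the difluoromethyl member, a trifluoroacetyl group in the trifluoroacetyl member. In the difluoromethyl member that group is one carbon bearing two fluorine atoms and a hydrogen; in the trifluoroacetyl member it is a carbonyl group, bonded to C5 through its carbon, and that carbon bears a trifluoromethyl group. The left-hand side of each member holds two molecules. One is the same nitrile ylide in both: an ethyl group on C9, a triple bond from C9 to N1, and a methylene end, C3, on N1, with a formal positive charge on N1 and a formal negative charge on C3. The other is an alkene whose double bond joins C2, which carries two methyl groups, to C5, which also carries one hydrogen. The right-hand side of each member is one molecule with a five-membered ring and no formal charges. Its ring runs through C9, N1, C3, C2 and C5. The right-hand side has two bonds that the left-hand side lacks: C9-C5 forms and C3-C2 forms, in both members. C5-C2 drops to a single bond, and the carbon-nitrogen triple bond of the ylide is a double bond on the right-hand side. The changed group stands directly on an atom whose bonds change: on the left-hand side at one end of the alkene double bond, on the right-hand side on the ring carbon between C9 and C2.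

Right-hand side less left-hand side, taken between the separate, relaxed molecules of the two sides: that is either member's reaction energy; the four reaction energies are computed at B3LYP-D3(BJ)/def2-SVP for the gas phase; reactants and products keep the structures optimised at B3LYP-D3(BJ)/def2-SVP, where their harmonic frequencies are computed as well; which member has the lower, that is the more negative, reaction energy is said only for differences above 1.0 kcal/mol; the conditions behind a free energy are an ideal gas at 1 atm for each molecule, and 298.15 K; a product that is one molecule has less free motion than the two reactants had, and only the free energy counts that loss of entropy. For the reaction energy in electronic energy the calculation returns -72.4 kcal/mol for the difluoromethyl member and -65.3 kcal/mol for the trifluoroacetyl member: a difference of 7.1 kcal/mol, and the difluoromethyl member lies lower. In free energy, -51.4 kcal/mol is computed as the reaction energy of the difluoromethyl member, -45.0 kcal/mol as that of the trifluoroacetyl member; the difluoromethyl member's reaction energy is the lower of the two, by 6.4 kcal/mol. The trifluoroacetyl member's reaction energy less the difluoromethyl member's equals the energy of an exchange on paper, in which the trifluoroacetyl member's reaction runs forwards and the difluoromethyl member's backwards. Between electronic energy and free energy the shifts in reaction energy are +21.0 kcal/mol for the difluoromethyl member, +20.3 kcal/mol for the trifluoroacetyl member; the difference between the two changes by 0.7 kcal/mol, from +7.1 kcal/mol to +6.4 kcal/mol. The count for this class covers 328 pairs built from 315 reactions: a reaction energy shifts by 19.5 kcal/mol in the median, a difference by 0.5 kcal/mol (sizes only); eight in ten differences change by 0.9 kcal/mol at most; ranking is possible in electronic energy for 225 pairs: in free energy the ranking comes out the same in 198, opposite in none, too close to call in 27; this pair is one of the pairs counted for the class. For one more pair from the class, take the difference in free energy to be its value in electronic energy: within 0.9 kcal/mol of that value eight times out of ten; in 198 of the 225 ranked pairs the lower member stays the same; single reaction energies are shifted at least twice as much, 19.5 kcal/mol against 0.5 kcal/mol in the median; whether the harmonic treatment is right in itself, these counts do not say. Held against that rule, this pair's difference changes by 0.7 kcal/mol, within the rule's 0.9 kcal/mol; the difluoromethyl member stays the lower member, in electronic energy and in free energy.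

How often such an estimate holds was counted on some computed cases of the class; for further cases it may hold less often.

The electronic reaction energies are better taken from ωB97M-V/def2-TZVP, which on the same geometries gives -78.4 kcal/mol for the difluoromethyl member and -72.8 kcal/mol for the trifluoroacetyl member.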